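Question: for the step `C[S@:3]([CH2:5][CH3:2])=[N:6]S(=O)(=O)C1CCC1>>[CH2:2]=[CH2:5].C[S:3][NH:6]S(=O)(=O)C1CCC1`, how high is the barrier, how long are the changing bonds at the transition state, and what does that transition state look like?

The forecaster could see the structures and which bonds change, and it knew the level and the medium; it could see no number of the calculation. The step drawn here, read from left to right, is a syn elimination of a sulfilimine over five centres, the nitrogen taking the beta hydrogen, giving an alkene and a sulfenamide.

The drawing shows the following. S3 bears a methyl group, a double bond to N6 and an ethyl group attached through C5. The far carbon of that ethyl group is C2, which holds H2. N6 carries a sulfonyl group. That sulfonyl group bears a ring of four carbons. Across the arrow, H2-N6 forms, H2-C2 breaks, C5-S3 breaks, S3-N6 drops from a double to a single bond and C2-C5 gains double-bond character, which leaves ethylene and a sulfur that keeps its methyl group.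

The forecaster pictured N6 acting as an internal base, plucking H2 from C2 with C5-S3 breaking in the same motion. The forecaster reasoned that the sulfonyl group would draw charge away from the nitrogen and make it a weaker base, so that the hydrogen transfer should be somewhat more demanding. The forecaster judged the primary hydrogen not especially acidic, and it thought that unsubstituted ethylene would bring no extra stabilization of the developing double bond. The forecaster argued that the carbon-sulfur bond to the ethyl group should be relatively weak, and that the sulfur should readily accept the electron pair as that bond went. A single figure for the barrier was expected from weighing these effects against each other. The forecaster expected H2-N6 to be partly formed at the transition state and C5-S3 to be stretched but not yet severed. The forecaster judged that a transition state with both changes partway along would be central.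

The calculated answer opens with the energies. For these, barriers are counted from the reactant at its lowest located minimum; unless something else is named they are given in electronic energy, in the gas phase, at ωB97M-V/def2-TZVP//B3LYP-D3(BJ)/def2-SVP. The overall change comes with a 4.5 kcal/mol reaction energy in electronic energy between the separate, relaxed molecules of the two sides at ωB97M-V/def2-TZVP//B3LYP-D3(BJ)/def2-SVP in the gas phase. The climb comes out as a 34.1 kcal/mol barrier in electronic energy above the reactant at its lowest located minimum at ωB97M-V/def2-TZVP//B3LYP-D3(BJ)/def2-SVP in the gas phase. The blind forecast of 30.0 kcal/mol for the barrier in electronic energy above the reactant at its lowest located minimum at ωB97M-V/def2-TZVP//B3LYP-D3(BJ)/def2-SVP in the gas phase was 4.1 kcal/mol too low.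

Next come the geometries along the path. The bond that C2 gives up has an H2-C2 distance of 1.10 Å at the reactant end of the path and an H2-C2 distance of 1.28 Å at the transition state. The bond that N6 makes to H2 has an H2-N6 distance of 1.03 Å at the product end of the path and an H2-N6 distance of 1.43 Å at the transition state. The forecast of 1.35 Å for H2-N6 was 0.08 Å too short, which counts as a hit. Across the link between carbon and sulfur, the calculation has a C5-S3 distance of 1.86 Å at the reactant end of the path and a C5-S3 distance of 2.41 Å at the transition state. The forecast of 2.30 Å for C5-S3 was 0.11 Å too short, which counts as a hit. The four atoms that span the elimination stand at an angle H2-C2-C5-S3 of -5° at the transition state.

The electronic description comes last. By bond order is meant the Wiberg bond order in the IAO basis, by charge the IAO charge, at B3LYP-D3(BJ)/def2-SVP. The charges enter with a charge of 0.88 e on S3 at the reactant end of the path beside a charge of 0.53 e on S3 at the transition state. The same two points of the path have a charge of -0.98 e on N6 at the reactant end of the path beside a charge of -0.85 e on N6 at the transition state. The three bonds marked in the drawing as forming or breaking show a bond order of 0.35 for H2-N6, a bond order of 0.55 for H2-C2 and a bond order of 0.44 for C5-S3. The bond order of C5-S3 at the transition state, 0.44, is smaller than that of H2-C2, 0.55. The carbon pair of the coming ethylene shows a bond order of 1.37 for C2-C5 at the transition state.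

As for the distance covered, H2-N6 has covered 40% of the way to its product bond order, H2-C2 has covered 43% of the way to its product bond order, and C5-S3 has covered 49% of the way to its product bond order. At the transition state, H2-C2 and H2-N6 are about equally far along. The three forming and breaking bonds have made 44% of their change in bond order on average at the transition state, with a synchronicity of 0.94 at the transition state. Along the path the bonds change in one stage. On the look of the saddle point: the blind forecast that the transition state would be central holds: the transition state is central.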